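The groups on and next to the reacting atoms can be read from the drawing of the step: `C[N+:7](=[CH2:1])[N-:6]C(=O)C(F)(F)F.NC(=O)[CH:8]=[CH2:9]>>C[N:7]1[CH2:1][C@@H:8](C(N)=O)[CH2:9][N:6]1C(=O)C(F)(F)F`. The step drawn here, read from left to right, is a 1,3-dipolar cycloaddition of an azomethine imine to an alkene. In the azomethine imine, C1 is a methylene carbon joined by a double bond to N7. N7 carries the formal positive charge and a methyl group, and a single bond links it to N6. N6 carries the formal negative charge, and its other bond leads to a carbonyl carbon that bears a trifluoromethyl group, which places an acyl group directly on this reacting nitrogen. The two ends of the alkene differ. C8 is a methine carbon bearing one hydrogen and a carbamoyl group, whose amide nitrogen has two hydrogens. C9 is a methylene carbon with two hydrogens.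

Two bonds form between the molecules: C1-C8 joins the methylene carbon of the dipole to the substituted alkene carbon, and N6-C9 joins the acylated nitrogen to the methylene end of the alkene. C1-N7 drops to a single bond, and C8-C9 drops to a single bond. The product contains a new five-membered ring of N7, C1, C8, C9 and N6, in which the two nitrogens are adjacent. The formal charges are gone from this ring: N7 is a neutral amine nitrogen bearing the methyl group, N6 is a neutral amide nitrogen bearing the acyl group, and C8 is a stereocentre bearing the carbamoyl group and one hydrogen.

Both barriers count from the separated molecules, at B3LYP-D3(BJ)/def2-SVP, with geometries and harmonic frequencies of that level, as ideal gases at 298.15 K and 1 atm each; in this class two molecules meet at the saddle point. The path computed for this step runs through the exo saddle point. A Gibbs free energy of activation adds to the electronic barrier the changes in zero-point energy, thermal enthalpy and, times minus the temperature, entropy. In free energy the barrier of this step reads 17.0 kcal/mol, in electronic energy 2.1 kcal/mol: they differ by the correction, +14.9 kcal/mol. By itself the entropy term is +14.0 kcal/mol: two molecules that moved freely are one unit at the saddle point, and that motion is now vibration. In the 339 steps counted for this class the median correction is +15.1 kcal/mol, four in five from +14.2 kcal/mol to +16.0 kcal/mol; this step's correction lies inside that range. Once 15.1 kcal/mol was added, the electronic barrier came within the margin, 0.9 kcal/mol, of the barrier in free energy in at least four of five counted steps; estimate a further step likewise. Here: 17.2 kcal/mol by the sum, 17.0 kcal/mol by the calculation: 0.2 kcal/mol apart, inside the margin.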